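The groups on the reacting atoms stand in the drawing: `COC(OC)[C:8](=[O:6])[CH2:5][B:3]1OCCCO1>>COC(OC)[C:8]([O:6][B:3]1OCCCO1)=[CH2:5]`. As drawn, from left to right, this step is a 1,3-shift of boron from carbon to oxygen in an alpha-boryl ketone. In the reactant, C8 is a ketone carbon, double-bonded to O6 and bonded to two carbons: C5 and the carbon of a dimethoxymethyl group, which bears two methoxy groups and one hydrogen. C5 is a methylene carbon with two hydrogens, placed between C8 and B3. B3 carries C5 and two oxygens, and these two oxygens belong with B3 to a six-membered ring, closed by a chain of three methylene carbons. The B3-C5 bond breaks, and the B3-O6 bond forms. C8-O6 drops to a single bond, and C5-C8 rises to a double bond. In the product, B3 bears three oxygens, O6 links B3 to C8, and C5 is a terminal methylene carbon. In this class one molecule passes through the saddle point; level, geometries and harmonic frequencies: B3LYP-D3(BJ)/def2-SVP, gas phase; both barriers count from the reactant at its lowest located minimum. Vibrations keep half a quantum each even at absolute zero: the zero-point energy; its change on the way to the saddle point goes into the barrier. This step's barrier is 33.8 kcal/mol in electronic energy and 32.1 kcal/mol with zero-point energy: a correction of -1.7 kcal/mol. Four in five of 88 counted steps of the class show a correction from -2.0 kcal/mol to -0.1 kcal/mol, median -1.4 kcal/mol; this step's correction lies inside that range. An estimate for a further step of the class: its electronic barrier with 1.4 kcal/mol taken off, give or take 1.3 kcal/mol; at least four counted steps in five bear that out. Checked on this step itself: 32.4 kcal/mol from the rule, 32.1 kcal/mol from the calculation, a distance of 0.3 kcal/mol, inside the margin.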